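Question: in the step `C[Si](C)(C)O[C:6](=[CH2:7])[CH2:4][Se@:8](C)=[O:5]>>C[Si](C)(C)O[C:6]([CH2:7][O:5][Se:8]C)=[CH2:4]`, which bonds change between which atoms, and what is the barrier of that step?

C7-O5 forms and C4-Se8 breaks; these are the one bond to be made and the one bond to be broken. As drawn, from left to right, this step is a [2,3]-sigmatropic rearrangement of an allylic sulfoxide or selenoxide (the Mislow-Evans type). The reactant is a selenoxide. Its selenium, Se8, is a stereocentre as drawn and carries a methyl group, the methylene carbon C4 and O5, which is drawn with a double bond to Se8. C4 is joined by a single bond to C6, and C6 carries the oxygen of a trimethylsilyl ether and is joined by a double bond to the methylene end C7. Se8-O5 drops to a single bond, C7-C6 drops to a single bond, and C6-C4 rises to a double bond. In the product, C4 is the methylene end, and Se8 has two partners, O5 and the methyl group. At the saddle point the reacting atoms C4, C6, C7, O5 and Se8 form a ring of five atoms.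

The geometries are those optimised in the gas phase, and a solvent model enters by single-point energies on them; every barrier is taken from the reactant at its lowest located minimum; one level serves throughout, B3LYP-D3(BJ)/def2-SVP, and the energies are electronic. The barrier of this step is 14.6 kcal/mol in the gas phase, 15.7 kcal/mol in a conductor-like polarizable continuum model of toluene, a shift of +1.1 kcal/mol with the change of medium. Looking at all 157 counted steps of this class, the shifts centre on a median of +1.5 kcal/mol, with eight of ten inside +1.0 kcal/mol to +1.8 kcal/mol; this step, itself counted, lies within that span. With a further step of the class in view, the estimate of the barrier in the conductor-like model of toluene is the value in the gas phase plus 1.5 kcal/mol; the margin that goes with the estimate is 0.5 kcal/mol, the farthest that the span runs from its median; the margin is on the shift alone, not on how true the continuum model is. Worked through for this step, 14.6 kcal/mol plus 1.5 kcal/mol equals 16.1 kcal/mol; computed in the conductor-like model of toluene, the barrier is 15.7 kcal/mol, a distance of 0.4 kcal/mol, inside the margin; the barrier in the gas phase, left as it is, lies 1.1 kcal/mol from the value computed in the conductor-like model of toluene. With the geometries unchanged, a better level, ωB97M-V/def2-TZVP, gives this step a gas-phase barrier of 23.0 kcal/mol.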